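Note to self on the tethered cycloaddition of `C/[CH:8]=[CH:2]/COC/[CH:6]=[CH:5]/[CH:1]=[CH2:4]` to `C[C@H:8]1[CH2:4][CH:1]=[CH:5][C@H:6]2COC[C@@H:2]21`. The forecaster reasoned that neither reacting partner carries a group that would help the reaction along. It thought of the dienophile as a plain methyl-bearing alkene, and it thought of the diene as carrying nothing but the alkyl tether. The tether was expected to spare an entropic cost only, so the forecaster expected no relief in electronic energy from it. The ether oxygen was thought to be remote from both new bonds, and the forecaster judged that it would neither help nor hurt. The barrier guessed was therefore the one that an unactivated thermal cycloaddition should have.

What the drawing itself says: the diene is C4, C1, C5, C6 and the alkene is C8, C2. A chain of a methylene, the oxygen and another methylene joins C6 to C2. C4-C8 forms and C6-C2 forms. The product has a six-membered carbon ring fused to a five-membered ring that contains the oxygen. The path treated is the trans one.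

On the lengths, the forecaster reasoned that the short tether would keep C6 and C2 close, so C6-C2 should be the shorter of the new bonds at the saddle point. It thought that the methyl group on C8 would get in the way, so C4-C8 should be the longer one. For the position along the path, the forecaster argued that a terminal diene with an unactivated alkene should give a transition state midway between the two sides, and its guess was central.

Now the calculation, geometry to begin with. The optimised saddle point has a single imaginary frequency of 455i cm-1. At the methyl end it shows C4-C8 at 2.35 Å at the transition state. The forecast of 2.32 Å for C4-C8 is 0.03 Å shorter than the calculated value and counts as a hit. At the tether end the structure has C6-C2 at 2.17 Å. For this bond, the forecast of 2.18 Å for C6-C2 is 0.01 Å longer than the calculated value and counts as a hit.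

Next question: how high is the climb? The convention, to be kept in mind when rereading: barriers are counted from the reactant at its lowest located minimum; unless something else is named they are given in electronic energy, in the gas phase, at ωB97M-V/def2-TZVP//B3LYP-D3(BJ)/def2-SVP. The computed result is a barrier in electronic energy above the reactant at its lowest located minimum at ωB97M-V/def2-TZVP//B3LYP-D3(BJ)/def2-SVP in the gas phase that comes to 29.7 kcal/mol. The blind forecast of 28.0 kcal/mol for the barrier in electronic energy above the reactant at its lowest located minimum at ωB97M-V/def2-TZVP//B3LYP-D3(BJ)/def2-SVP in the gas phase lies 1.7 kcal/mol under the calculated value and counts as a hit. For completeness I also note a reaction energy in electronic energy between the separate, relaxed molecules of the two sides at ωB97M-V/def2-TZVP//B3LYP-D3(BJ)/def2-SVP in the gas phase that comes to -35.5 kcal/mol.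

Remaining question: how far along is the bonding at the saddle point? Definitions for what comes next: charges are IAO charges and bond orders are Wiberg bond orders in the IAO basis, at B3LYP-D3(BJ)/def2-SVP. Bond by bond, C4-C8 has covered 33% of the way to its product bond order at the transition state, and C6-C2 has covered 36% of the way to its product bond order. Over the pair, the two forming bonds have made 34% of their change in bond order on average. As to where the saddle point lies, the blind forecast that the transition state would be central does not hold: the saddle point is early.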